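A: Start with the ring of `CC(=O)[C:6]1=[C:10](C)[O:5][C:1](=[O:3])[C:9]1=[O:2]`. It has five atoms: C6, C10, O5, C1 and C9. C1 carries the carbonyl oxygen O3 and is bonded to the ring oxygen O5 and to C9. C9 carries the carbonyl oxygen O2. C10 bears a methyl group and C6 an acetyl group.

B: And what leaves?

A: C1 with O3, as carbon monoxide, `[C-:1]#[O+:3]`. O5-C1 breaks and C1-C9 breaks, so the ring opens. O5-C10 rises to a double bond, C6-C10 drops to a single bond, C9-C6 rises to a double bond and C1-O3 rises to a triple bond. What remains is `CC(=O)[C:6](=[C:9]=[O:2])[C:10](C)=[O:5]`, with the acetyl group still on C6.

B: How high is the saddle point of this step, and what number does each level give for it?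

A: The saddle point and the minima on both sides were optimised at B3LYP-D3(BJ)/def2-SVP, and every other level is a single point on those geometries. Unless something else is named, an energy here is an electronic energy at B3LYP-D3(BJ)/def2-SVP in the gas phase, and a barrier is counted from the reactant at its lowest located minimum. For the geometry's own level, the calculation has a barrier of 29.8 kcal/mol in electronic energy above the reactant at its lowest located minimum at B3LYP-D3(BJ)/def2-SVP in the gas phase.

B: And the other levels, one after another?

A: The next level yields a barrier of 28.8 kcal/mol in electronic energy above the reactant at its lowest located minimum at B3LYP/6-31G(d)//B3LYP-D3(BJ)/def2-SVP in the gas phase. Then come two levels that use one functional with two basis sets. The first of these yields a barrier of 27.7 kcal/mol in electronic energy above the reactant at its lowest located minimum at M06-2X/6-311+G(d,p)//B3LYP-D3(BJ)/def2-SVP in the gas phase. Its partner yields a barrier of 28.8 kcal/mol in electronic energy above the reactant at its lowest located minimum at M06-2X/def2-TZVP//B3LYP-D3(BJ)/def2-SVP in the gas phase. The remaining level yields a barrier of 35.2 kcal/mol in electronic energy above the reactant at its lowest located minimum at ωB97X-D/def2-SVP//B3LYP-D3(BJ)/def2-SVP in the gas phase.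

B: Now the reaction energies, in the same order.

A: The geometry's own level has a reaction energy in electronic energy between the separate, relaxed molecules of the two sides at B3LYP-D3(BJ)/def2-SVP in the gas phase that comes to 22.7 kcal/mol. Next stands a reaction energy in electronic energy between the separate, relaxed molecules of the two sides at B3LYP/6-31G(d)//B3LYP-D3(BJ)/def2-SVP in the gas phase that comes to 19.4 kcal/mol. The pair that shares a functional has a reaction energy in electronic energy between the separate, relaxed molecules of the two sides at M06-2X/6-311+G(d,p)//B3LYP-D3(BJ)/def2-SVP in the gas phase that comes to 13.4 kcal/mol, and beside it a reaction energy in electronic energy between the separate, relaxed molecules of the two sides at M06-2X/def2-TZVP//B3LYP-D3(BJ)/def2-SVP in the gas phase that comes to 14.4 kcal/mol. The remaining level has a reaction energy in electronic energy between the separate, relaxed molecules of the two sides at ωB97X-D/def2-SVP//B3LYP-D3(BJ)/def2-SVP in the gas phase that comes to 24.0 kcal/mol.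

B: Set against the geometry's own level, what are the shifts in the barrier?

A: In electronic energy in the gas phase, the change from B3LYP-D3(BJ)/def2-SVP to M06-2X/6-311+G(d,p)//B3LYP-D3(BJ)/def2-SVP lowers the barrier, counted from the reactant at its lowest located minimum, by 2.1 kcal/mol.

B: And with the other basis set?

A: In electronic energy in the gas phase, the change from B3LYP-D3(BJ)/def2-SVP to M06-2X/def2-TZVP//B3LYP-D3(BJ)/def2-SVP moves the barrier, counted from the reactant at its lowest located minimum, by 1.0 kcal/mol, which counts as about the same.

B: And the remaining level?

A: In electronic energy in the gas phase, the change from B3LYP-D3(BJ)/def2-SVP to ωB97X-D/def2-SVP//B3LYP-D3(BJ)/def2-SVP raises the barrier, counted from the reactant at its lowest located minimum, by 5.4 kcal/mol.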